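`COC(=O)C[CH2:6][C:4](=O)[CH:7]=[N+:3]=[N-:5]`

A ketone carbonyl sits at C4, a diazo group sits on its neighbour C7, and the methylene carbon C6 stands on the other side of C4: `COC(=O)C[CH2:6][C:4](=O)[CH:7]=[N+:3]=[N-:5]>>COC(=O)C[CH2:6][CH:7]=[C:4]=O.[N:3]#[N:5]`.

As drawn, from left to right, this step is a Wolff rearrangement.

What does each reacting atom carry in the reactant? C4 bears the carbonyl oxygen and has single bonds to C6 and to C7. C7 bears one hydrogen and has a double bond to N3, which carries the formal positive charge. N3 has a double bond to the terminal atom N5, which carries the formal negative charge. C6 bears two hydrogens, and its remaining neighbour is a second methylene carbon that leads on to the methyl ester group. The ester carbonyl carbon lies three bonds from C4, and none of the bonds that change belongs to the ester group.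

Which atoms take part? Five: C4, C6, C7, N3 and N5.

Which bonds break? Two: C7-N3, which separates the two nitrogen atoms from the chain as one molecule, and C6-C4, which detaches the methylene carbon from the carbonyl carbon.

Which bond forms? One: C6-C7. The methylene carbon now stands on the carbon that carried the diazo group.

What is new in the products? C4-C7 rises to a double bond, and C4 keeps its oxygen, so `COC(=O)C[CH2:6][CH:7]=[C:4]=O` is a ketene: C4 bears two double bonds, one to C7 and one to oxygen, while C7 bears C6 and its hydrogen. N3-N5 rises to a triple bond in `N#N`, and both products are neutral.

Counted from the reactant at its lowest located minimum: electronic energies, gas phase, geometries from B3LYP-D3(BJ)/def2-SVP throughout. From B3LYP/def2-SVP to B3LYP-D3(BJ)/def2-SVP this step's barrier goes from 43.6 kcal/mol to 43.5 kcal/mol: by -0.1 kcal/mol. Over 101 steps of the class, computed alike, that change has a median of 0.0 kcal/mol; its middle eight tenths run from -0.7 kcal/mol to +0.8 kcal/mol: this step lies inside that span. Between B3LYP/def2-SVP and B3LYP-D3(BJ)/def2-SVP the class's median move is small, 0.0 kcal/mol: on a next step of this class computed alike it is the allowance that counts: 0.8 kcal/mol around the barrier at B3LYP/def2-SVP with the median added, as in eight of ten or more of these steps. For this step too the sum came within the allowance: 43.6 kcal/mol, 0.1 kcal/mol from its barrier at B3LYP-D3(BJ)/def2-SVP; with nothing added the two barriers lie 0.1 kcal/mol apart; this step is one of the 101 steps counted. B3LYP-D3(BJ)/def2-SVP puts this step's barrier too high: on the same geometries ωB97M-V/def2-TZVP gives 33.4 kcal/mol.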